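Look at the two starting rings before anything else. You have `FC(F)(F)[CH:1]1[CH:9]=[CH:5][CH:2]=[CH:3]1` and `CC[CH:1]1[CH:9]=[CH:5][CH:2]=[CH:3]1`, each a five-membered ring with two double bonds and one saturated carbon. That saturated carbon is C1, and it carries both H1 and the group that is changed: trifluoromethyl in one member, ethyl in the other. Where does the change sit, then? Directly on an atom that gives up a bond. H1-C1 breaks and H1-C3 forms, as written in `FC(F)(F)[C@@H:1]1[CH:9]=[CH:5][CH:2]=[CH:3]1>>FC(F)(F)[C:1]1=[CH:9][CH:5]=[CH:2][CH2:3]1`. C3 is the ring neighbour of C1, and the substituted carbon ends up as a double-bond carbon in `FC(F)(F)C1=CC=CC1` and `CCC1=CC=CC1`.

What would you expect from the drawings alone? The forecaster pictured a ring fragment with some negative character and a slightly protonic bridging hydrogen. It reasoned that a group pulling electron density away from C1 should stabilize that fragment. The forecaster thought that the ethyl group would, if anything, work against such a buildup. It also argued that the trifluoromethyl group should sit less comfortably on a double-bond carbon, and it judged that this would only partly offset the advantage. The forecaster therefore expected the trifluoromethyl member to have the lower barrier by some margin.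

A word on conventions: the level is ωB97M-V/def2-TZVP//B3LYP-D3(BJ)/def2-SVP in the gas phase and the energies are given in electronic energy, unless something else is named; a barrier is counted from the reactant at its lowest located minimum. On the order of the two barriers, the blind forecast that the trifluoromethyl member would have the lower barrier does not hold: the barrier in electronic energy above the reactant at its lowest located minimum at ωB97M-V/def2-TZVP//B3LYP-D3(BJ)/def2-SVP in the gas phase for the trifluoromethyl member, 28.0 kcal/mol, is higher than that for the ethyl member, 24.7 kcal/mol. The blind forecast of 1.5 kcal/mol for the gap by which the trifluoromethyl member would lie below the other, both barriers taken in electronic energy above the reactant at its lowest located minimum at ωB97M-V/def2-TZVP//B3LYP-D3(BJ)/def2-SVP in the gas phase, came out 4.8 kcal/mol too large. From one member to the other, the barrier in electronic energy above the reactant at its lowest located minimum at ωB97M-V/def2-TZVP//B3LYP-D3(BJ)/def2-SVP in the gas phase of the ethyl member lies 3.3 kcal/mol below that of the trifluoromethyl member.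

Now go to the saddle points, and note that the charges are IAO charges and the bond orders are of Wiberg's kind, in the IAO basis, at B3LYP-D3(BJ)/def2-SVP. How do the two bonds to H1 stand? H1-C1 and H1-C3 are about equally far along at the transition state of the trifluoromethyl member, and at the transition state of the ethyl member, H1-C1 and H1-C3 are about equally far along. As for the place on the path, the transition state is central in both members. Several descriptors can be taken in one go: the two members are about the same in the mean share of their change in bond order that the two forming and breaking bonds have made, the charge on C3 and the synchronicity, all at the transition state.

Which charges differ? Start at the carbon bearing the group: the charge on C1 at the transition state of the trifluoromethyl member, -0.12 e, is more negative than that at the transition state of the ethyl member, -0.05 e. On the migrating hydrogen, the charge on H1 at the transition state of the ethyl member, 0.24 e, is more negative than that at the transition state of the trifluoromethyl member, 0.27 e.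

Where does each step end? In the calculation, the reaction energy in electronic energy between the separate, relaxed molecules of the two sides at ωB97M-V/def2-TZVP//B3LYP-D3(BJ)/def2-SVP in the gas phase for the ethyl member, -3.0 kcal/mol, is lower than that for the trifluoromethyl member, -1.4 kcal/mol. And with the energies taken from the method of the geometries, the barrier in electronic energy above the reactant at its lowest located minimum at B3LYP-D3(BJ)/def2-SVP in the gas phase for the ethyl member, 24.6 kcal/mol, is lower than that for the trifluoromethyl member, 27.1 kcal/mol.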